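A: The forecaster thought at once that the two sides of `FC(F)(F)[C:5]([CH2:7][CH2:2][C:8](F)=[CH2:4])=[CH2:9]>>FC(F)(F)[C:5](=[CH2:7])[CH2:9][CH2:4][C:8](F)=[CH2:2]` were one molecule with its labels moved.

B: Read the drawing for me before we go on. Which bonds change, and what hangs on the carbons in the middle?

A: C2-C7 breaks and C4-C9 forms. C4-C8 drops to a single bond and C5-C9 drops to a single bond. C8-C2 rises to a double bond and C7-C5 rises to a double bond. The fluorine stands on C8 and the trifluoromethyl group stands on C5.

B: What kind of step is that?

A: As drawn, from left to right, this step is a Cope rearrangement. The molecules on the two sides of this step are the same, though atoms have changed places: the step is degenerate.

B: What did the forecaster make of the two identical sides?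

A: The forecaster reasoned that the chair transition state should be symmetric. It expected the breaking bond and the forming bond to have nearly the same length.

B: And the groups on C5 and C8? Were they expected to matter?

A: The forecaster argued that groups on these central carbons should favour a tighter ring. It thought that both groups could interact with partial radical character at C5 and C8. It mistakenly thought that the trifluoromethyl group would be a modest stabilizer of a neighbouring radical centre, when that group is usually about neutral or slightly destabilizing. It thought that the fluorine would donate into the developing centre and also withdraw inductively. It judged that neither group would be a strong activator.

B: Where did that leave the height of the barrier?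

A: The forecaster expected only a mild lowering of the barrier against the parent system without these two groups.

B: And the two distances across the ring?

A: The forecaster reasoned that the two groups should pull both distances in slightly from those of the parent. It assumed that the two distances should nearly match.

B: One more item: where on the path was the saddle point supposed to lie?

A: The forecaster concluded that a profile with equal ends should put the transition state central between reactant and product.

B: Now the calculation. What are the energies counted from?

A: Energies first: unless something else is named, barriers are counted from the minimum at the reactant end of the path and given in electronic energy, in the gas phase, at PBE0-D3(BJ)/def2-TZVP//B3LYP-D3(BJ)/def2-SVP. Between the two ends the calculation has a 0.0 kcal/mol reaction energy at PBE0-D3(BJ)/def2-TZVP//B3LYP-D3(BJ)/def2-SVP in the gas phase, in electronic energy, between the minima at the two ends of the path.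

B: How high is the climb between them?

A: The saddle point comes out with a barrier of 28.6 kcal/mol at PBE0-D3(BJ)/def2-TZVP//B3LYP-D3(BJ)/def2-SVP in the gas phase, in electronic energy, above the minimum at the reactant end of the path. The blind forecast of 31.0 kcal/mol for the barrier in electronic energy above the minimum at the reactant end of the path at PBE0-D3(BJ)/def2-TZVP//B3LYP-D3(BJ)/def2-SVP in the gas phase lies 2.4 kcal/mol over the calculated value.

B: What sort of stationary point is it, and how do the bonds move along the path?

A: The structure has a single imaginary frequency of 490i cm-1, and along the path the bonds change in one stage.

B: Take the forming bond next. How long is it at the saddle point?

A: The optimised structure has C4-C9 at 1.84 Å at the transition state, with C4-C9 at 1.55 Å at the product end of the path as its end point. The blind forecast of 1.90 Å for C4-C9 at the transition state is 0.06 Å longer than the calculated value and counts as a hit.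

B: And the breaking bond?

A: The path starts from C2-C7 at 1.55 Å at the reactant end of the path and arrives at C2-C7 at 1.84 Å at the transition state. The forecast of 1.90 Å for C2-C7 is 0.06 Å longer than the calculated value and counts as a hit.

B: Lengths are one measure. How far have the bonds come by their orders?

A: For this question, the charges are IAO charges and the bond orders are of Wiberg's kind, in the IAO basis, at B3LYP-D3(BJ)/def2-SVP. The saddle point has a C4-C9 bond order of 0.63 at the transition state and a C2-C7 bond order of 0.63. Around C8 the computed structure shows a C8-C2 bond order of 1.31 and a C4-C8 bond order of 1.31. Around C5 it shows a C7-C5 bond order of 1.31 and a C5-C9 bond order of 1.31.

B: What do the end carbons carry in the way of charge?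

A: The reactant end has a charge of -0.36 e on C4 at the reactant end of the path and a charge of -0.26 e on C2. The saddle point has a charge of -0.29 e on C4 at the transition state and a charge of -0.29 e on C2.

B: Put the two changing bonds on a scale for me.

A: C4-C9 has covered 64% of the way to its product bond order. Beside it, C2-C7 has covered 36% of the way to its product bond order.

B: Where does that leave the saddle point on the path?

A: On average the two forming and breaking bonds stand at 50% of their change in bond order. The blind forecast that the transition state would be central holds: the transition state is central.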